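What barrier does this step have in two kinds of calculation, and what do I allow for on a next step of its class?

Start with what sits on the reacting atoms in `C[C:9]1=[CH:8][CH2:7][S:5](=O)(=O)[C@H:4]1C>>C/[C:9]([CH:8]=[CH2:7])=[CH:4]/C.O=[S:5]=O`: a methyl group and a hydrogen on C4, a methyl group on C9, one hydrogen on C8, two hydrogens on C7, and two doubly bonded oxygens on S5.

As drawn, from left to right, this step is a cheletropic loss of sulfur dioxide from a 3-sulfolene to a diene.

The reactant is a five-membered ring of four carbons and one sulfur. In that ring S5 is bonded to C7 and to C4, and the one double bond runs between C8 and C9. C4 is the stereocentre of the ring, and it stands next to C9, so the two carbons that carry methyl groups are neighbours. The two carbons bonded to sulfur are unlike: C7 is a methylene group, whereas C4 carries a methyl group.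

Two bonds break in this step, C7-S5 and C4-S5, and S5 leaves with its two oxygens as `O=S=O`. In the chain of four carbons that remains, C7-C8 rises to a double bond, C9-C4 rises to a double bond, and C8-C9 drops to a single bond. The new diene `[CH2:7]=[CH:8]/[C:9](C)=[CH:4]\C` has a methylene end at C7, and C4 now bears one hydrogen and one methyl group and is no stereocentre. The drawing fixes the C9-C4 double bond with the methyl group of C4 on the same side as C8.

On geometries from B3LYP-D3(BJ)/def2-SVP throughout: electronic energies in the gas phase, with barriers from the reactant at its lowest located minimum.

This step's barrier reads 23.7 kcal/mol at B3LYP-D3(BJ)/def2-SVP and 29.2 kcal/mol at B3LYP-D3(BJ)/def2-TZVP, a move by +5.5 kcal/mol.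

Eight of ten of the 477 steps of its class computed alike show a move between +3.7 kcal/mol and +6.3 kcal/mol, with a median of +5.2 kcal/mol: this step lies inside that span.

For a next step of this class computed alike: add the class's median to the barrier at B3LYP-D3(BJ)/def2-SVP and allow for 1.5 kcal/mol: so near the sum came to the barrier at B3LYP-D3(BJ)/def2-TZVP in eight of ten or more of these steps.

For this step too the sum came within the allowance: 28.9 kcal/mol, 0.3 kcal/mol from its barrier at B3LYP-D3(BJ)/def2-TZVP. On the same geometries the more reliable ωB97M-V/def2-TZVP gives this step a barrier of 38.5 kcal/mol.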